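Read the drawing for its bonds: `C[C:2](C)([CH2:3]C1CCCC1)[N+:6](=[O:9])[O-:1]>>C[C:2](C)=[CH:3]C1CCCC1.[N:6](=[O:9])[OH:1]`. H3-O1 forms, H3-C3 breaks and C2-N6 breaks. C3-C2 rises to a double bond. H3 sits on C3 in the reactant and on O1 in the product, and C2, the carbon that carries N6, also bears two methyl groups.

The step drawn here, read from left to right, is a five-centre loss of nitrous acid from a nitroalkane.

Before anyone quotes a barrier for this step, what has to be known? Which kind of energy is meant? Where is the zero? Does the number move once vibrations and heat enter, and how far? And what does the standard state do to it?

Begin with the plainest convention. The setting, unless another is named: electronic energy, ωB97M-V/def2-TZVP//B3LYP-D3(BJ)/def2-SVP, the gas phase, with a barrier measured from the reactant at its lowest located minimum. On this footing the saddle point carries a barrier of 45.6 kcal/mol above the reactant at its lowest located minimum, in electronic energy at ωB97M-V/def2-TZVP//B3LYP-D3(BJ)/def2-SVP in the gas phase.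

A bare electronic energy leaves vibration out, so what does the zero-point energy change? The saddle point now stands at a barrier of 40.1 kcal/mol above the reactant at its lowest located minimum, in electronic energy with zero-point energy at ωB97M-V/def2-TZVP//B3LYP-D3(BJ)/def2-SVP in the gas phase. Going from electronic energy to electronic energy with zero-point energy at B3LYP-D3(BJ)/def2-SVP in the gas phase lowers the barrier, counted from the reactant at its lowest located minimum, by 5.5 kcal/mol.

The next question concerns heat. The enthalpy of activation is the difference in enthalpy between the saddle point and the reactant, with thermal energy and the pressure-volume term included. For this step the calculation arrives at a barrier of 40.6 kcal/mol above the reactant at its lowest located minimum, in enthalpy at ωB97M-V/def2-TZVP//B3LYP-D3(BJ)/def2-SVP in the gas phase. Going from electronic energy to enthalpy at B3LYP-D3(BJ)/def2-SVP in the gas phase lowers the barrier, counted from the reactant at its lowest located minimum, by 5.0 kcal/mol.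

And what of free energy, with every mode treated as harmonic? That treatment gives the saddle point a barrier of 39.6 kcal/mol above the reactant at its lowest located minimum, in free energy (harmonic, 1 atm) at ωB97M-V/def2-TZVP//B3LYP-D3(BJ)/def2-SVP in the gas phase.

What does a different handling of the low modes do? The saddle point then has a barrier of 39.5 kcal/mol above the reactant at its lowest located minimum, in free energy (low modes after Grimme, 1 atm) at ωB97M-V/def2-TZVP//B3LYP-D3(BJ)/def2-SVP in the gas phase.

Next comes the standard state, the last choice to examine here. The change of standard state brings a barrier of 39.6 kcal/mol above the reactant at its lowest located minimum, in free energy (harmonic, 1 M) at ωB97M-V/def2-TZVP//B3LYP-D3(BJ)/def2-SVP in the gas phase. Beside it stands a barrier of 39.5 kcal/mol above the reactant at its lowest located minimum, in free energy (low modes after Grimme, 1 M) at ωB97M-V/def2-TZVP//B3LYP-D3(BJ)/def2-SVP in the gas phase.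

Where does the step lead, once the alkene and the nitrous acid are formed?

The step has a reaction energy that comes to 16.7 kcal/mol between the minima at the two ends of the path, in electronic energy at B3LYP-D3(BJ)/def2-SVP in the gas phase.

The step shows a reaction energy that comes to 14.6 kcal/mol between the minima at the two ends of the path, in electronic energy at ωB97M-V/def2-TZVP//B3LYP-D3(BJ)/def2-SVP in the gas phase.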